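Does this ring close in one motion, with both new bonds growing at one pace, or does one bond get there well before the other?

The step as drawn: `Clc1ccc([N:8]=[N+:7]=[N-:5])cc1.CCO[C:2]#[CH:6]>>CCO[c:2]1[n:5][n:7][n:8](-c2ccc(Cl)cc2)[cH:6]1`.

The step drawn here, read from left to right, is a 1,3-dipolar cycloaddition of an azide to an alkyne.

Partner A is `[N-:5]=[N+:7]=[N:8]c1ccc(Cl)cc1`, which bears N5, N7 and N8, and partner B is `[CH:6]#[C:2]OCC`, which bears C2 and C6.

Reading the drawing: N7 is the middle atom of the chain, with the formal plus charge, and N5 is the terminal atom, with the formal minus charge. N8 bears the chlorophenyl ring. C2 and C6 are the two carbons of the triple bond; C2 bears the ethoxy group through its oxygen, and C6 bears one hydrogen. Two bonds form, N8-C6 and N5-C2. The product holds a five-membered ring of three nitrogens and two carbons.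

So the two ends of the triple bond differ, and that leaves questions. Does the carbon with the ethoxy group bond at its own pace? Where on the path does the saddle point lie?

Start with geometry. The saddle point shows 2.21 Å for N8-C6 and 2.25 Å for N5-C2 at the transition state. For scale, the product end has N8-C6 measuring 1.37 Å at the product end of the path and N5-C2 measuring 1.36 Å.

Distances alone give no measure of bonding, so on to bond orders: the bond orders are of Wiberg's kind, in the IAO basis and the charges are IAO charges, at B3LYP-D3(BJ)/def2-SVP. N8-C6 has covered 22% of the way to its product bond order at the transition state, and N5-C2 has covered 20% of the way to its product bond order. N8-C6 and N5-C2 are about equally far along at the transition state, and along the path N8-C6 and N5-C2 change together. Two of the old multiple bonds at that point come out as a bond order of 2.41 for C6-C2 at the transition state and a bond order of 2.12 for N7-N5. The path runs in one stage, and the saddle point is early.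

Which partner gives electrons? Partner B has given up 0.04 e of charge at the transition state, and partner A has taken up 0.04 e of charge at the transition state.

Now energies, starting with the cost of bending each partner into shape. Unless the sentence names something else, read every energy as free energy (low modes after Grimme, 1 M) at ωB97X-D/def2-TZVP on geometries from B3LYP-D3(BJ)/def2-SVP in the gas phase and every barrier as measured from the complex of the two partners. The electronic distortion energy of partner A at B3LYP-D3(BJ)/def2-SVP in the gas phase, 18.0 kcal/mol, is larger than that of partner B, 10.9 kcal/mol. Opposite those costs stands an electronic interaction energy of -13.4 kcal/mol between the two distorted partners at the transition state at B3LYP-D3(BJ)/def2-SVP in the gas phase.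

How high is the step? The calculation gives a barrier of 29.6 kcal/mol at ωB97X-D/def2-TZVP//B3LYP-D3(BJ)/def2-SVP in the gas phase, in free energy (low modes after Grimme, 1 M), above the complex of the two partners.

And where does it end? The five-membered ring lies at a reaction energy of -67.0 kcal/mol at ωB97X-D/def2-TZVP//B3LYP-D3(BJ)/def2-SVP in the gas phase, in free energy (low modes after Grimme, 1 M), between the minima at the two ends of the path.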